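`F[C:2]([CH:4]=[CH2:5])=[CH2:8].O=C[C:1](Cl)=[CH2:6]`

The bonds of this reaction change in a ring of six atoms: C8, C2, C4 and C5 belong to one molecule, C6 and C1 to the other. The four-carbon molecule is the open-chain diene `C=CC(=C)F`, labelled `F[C:2]([CH:4]=[CH2:5])=[CH2:8]`. Its two ends, C8 and C5, are methylene carbons; C4 carries one hydrogen, and the inner carbon C2 carries a fluorine atom. The fluorine therefore stands next to the reacting end C8, and C5 has no substituent beside its hydrogens. The other molecule is the alkene `C=C(Cl)C=O`, labelled `O=C[C:1](Cl)=[CH2:6]`. Its end C6 is a methylene carbon, and C1 bears a chlorine atom and a formyl group. Both substituents of this alkene thus stand directly on one of its reacting atoms.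

The new bond C5-C6 forms between the two methylene ends, and the new bond C8-C1 forms between the other end of the diene and the carbon with the chlorine and the formyl group. In the same step, C4-C2 rises to a double bond, C5-C4 drops to a single bond, C2-C8 drops to a single bond and C6-C1 drops to a single bond. The transition state of this path is exo, with the diene s-cis.

The product is the cyclohexene `O=C[C@]1(Cl)CCC=C(F)C1`, labelled `O=C[C@@:1]1(Cl)[CH2:8][C:2](F)=[CH:4][CH2:5][CH2:6]1`, whose ring runs C1, C8, C2, C4, C5, C6. The fluorine stays on C2, now a carbon of the ring's double bond. The chlorine and the formyl group stay on C1, now a stereocentre, drawn here with one configuration. C8, C5 and C6 are ring methylene carbons, and C8 alone separates C1 from C2.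

39 reactions that we have computed ourselves make up a card of this reaction's class: each, as drawn, a Diels-Alder reaction, each with a path that joins its two ends; all of them are computed here along the path that puts the dienophile's carbonyl, cyano or nitro group exo (away from the diene's inner carbons) and places the carbon that bears it 1,3 to the diene's substituted carbon on the new ring, and pair a 2-substituted open-chain diene with a 1,1-disubstituted alkene. A barrier counts from the separated molecules; all energies are electronic, at ωB97M-V/def2-TZVP//B3LYP-D3(BJ)/def2-SVP in the gas phase. The card's barriers have a median of 17.6 kcal/mol; eight of ten lie between 15.8 kcal/mol and 18.5 kcal/mol. Tried on its own members, each left out in turn, the median of the others misses the calculated barrier by 1.0 kcal/mol on the mean; 90% of these estimates lie within two kcal/mol. The card's estimate for this reaction, made without it, comes to 17.6 kcal/mol. Computed for this reaction itself, the barrier is 18.0 kcal/mol. Against the card's middle eight tenths this barrier lies inside the span. The estimate is 0.4 kcal/mol too low; this miss is smaller than the card's mean error, 1.0 kcal/mol. At the saddle point, for C5-C6 the card's middle eight tenths run from 1.99 Å to 2.11 Å, the card's estimate is 2.05 Å, the calculated length 1.99 Å; for C8-C1 the card's middle eight tenths run from 2.45 Å to 2.64 Å, the card's estimate is 2.53 Å, the calculated length 2.67 Å. By how far its bonds have changed, this is an early transition state.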